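What do the drawn structures alone say about the groups around the reacting atoms? One partner is `[O:4]=[CH2:2]`, a carbonyl carbon C2 that carries two hydrogens and is doubly bonded to O4. The other is `C=[C:6]=[CH:5][CH2:9]N`. Its C6 is the middle carbon of an allene, doubly bonded on one side to a terminal methylene end and on the other side to C5. C5 is singly bonded to C9, and C9 carries the amino group and the hydrogen H9. The product is `C=[C:6]([CH2:2][OH:4])/[CH:5]=[CH:9]\N`.

Comparing the two sides gives the list of changes. C2-C6 forms. O4-H9 forms. C9-H9 breaks. C6-C5 drops to a single bond, C5-C9 rises to a double bond, and C2-O4 drops to a single bond. The atoms H9, C9, C5, C6, C2 and O4 make up the ring of six atoms at the transition state. The methylene end on C6 and the amino group on C9 stay outside that ring.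

That list leaves open what a sceptic has to ask. Does the path have one stage or an intermediate? Where on it does the transition state lie? How high is the barrier? How does the hydrogen stand between C9 and O4 at the top?

Two conventions have to be fixed, or the numbers mean nothing. On the bonds, bond orders are Wiberg bond orders in the IAO basis and charges are IAO charges. On the energies, barriers are counted from the complex of the two partners; unless something else is named they are given in electronic energy, in the gas phase, at B3LYP-D3(BJ)/def2-SVP.

Start at the reactant end and look at three things: the gap between the two carbons, the distance from the oxygen to H9, and the state of the bond that still holds H9. In the calculation, 2% into the stretch of the path in which the bonds change, the electronic energy at B3LYP-D3(BJ)/def2-SVP in the gas phase stands at 10.2 kcal/mol above the complex of the two partners; C2-C6 is 2.45 Å long (bond order 0.07), O4-H9 is 1.91 Å long (0.04), C9-H9 is 1.11 Å long (0.87).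

Is there a resting place anywhere on the way? According to the computed profile, the path runs in one stage.

Where, then, is the top? On the same scale, the transition state comes at 46% of the stretch of the path in which the bonds change. As for its character, judged by how far the bond changes have come, the transition state is central.

What does the top cost? The saddle point stands for a barrier in electronic energy above the complex of the two partners at B3LYP-D3(BJ)/def2-SVP in the gas phase that comes to 26.3 kcal/mol. A second functional on the same geometry is worth asking, and it yields a barrier in electronic energy above the complex of the two partners at ωB97M-V/def2-TZVP//B3LYP-D3(BJ)/def2-SVP in the gas phase that comes to 31.1 kcal/mol.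

Now the hydrogen, which has to leave one atom and reach another. For the two bonds to H9, at the transition state, C9-H9 and O4-H9 are about equally far along.

The midpoints of the individual changes can be asked for as well. For the carbon-carbon bond, C2-C6 reaches half of its change at 49% of the stretch of the path in which the bonds change. For the two bonds to the hydrogen, O4-H9 reaches half of its change at 49% of that stretch, and C9-H9 reaches half of its change at 48% of that stretch.

What remains is the product end, with the same three quantities to inspect and the energy beside them. At that end of the computed path, 99% into the stretch of the path in which the bonds change, the electronic energy at B3LYP-D3(BJ)/def2-SVP in the gas phase stands at 14.4 kcal/mol below the complex of the two partners; C2-C6 is 1.60 Å long (bond order 0.94), O4-H9 is 0.97 Å long (0.81), C9-H9 is 1.91 Å long (0.05).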